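`Cl/[CH:7]=[CH:6]/[CH:3]=[CH2:2].O=C(C(F)(F)F)[CH:9]=[CH2:1]`

Six atoms make up the ring in which the bonds change: C2, C3, C6 and C7 of the diene `Cl/[CH:7]=[CH:6]/[CH:3]=[CH2:2]`, and C1 and C9 of its partner `O=C(C(F)(F)F)[CH:9]=[CH2:1]`. I read the ends. C7 carries the chlorine. C9 carries the carbonyl group, and the carbonyl carbon carries the trifluoromethyl group. C2 and C1 are the methylene ends.

Some changes are common to every route. C3-C6 rises to a double bond. C2-C3 drops to a single bond. C6-C7 drops to a single bond. C9-C1 drops to a single bond.

The fork lies in the pairing of the ends. In the meta pairing, C2-C9 forms and C7-C1 forms. In the ortho pairing, C2-C1 forms and C7-C9 forms. Each pairing goes by two names, exo and endo, and that makes four paths. The exo meta path ends at `O=C([C@@H]1CC=C[C@@H](Cl)C1)C(F)(F)F`, the exo ortho path at `O=C([C@H]1CCC=C[C@@H]1Cl)C(F)(F)F`, the endo ortho path at `O=C([C@@H]1CCC=C[C@@H]1Cl)C(F)(F)F`, and the endo meta path at `O=C([C@@H]1CC=C[C@H](Cl)C1)C(F)(F)F`. In all four transition states, the carbonyl group is s-cis to the reacting C9-C1 double bond.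

Three questions are open. How far has each new bond come at each transition state? How high is each barrier? Which pairing and which name go with the lowest one?

I fix my terms now. The level is ωB97M-V/def2-TZVP//B3LYP-D3(BJ)/def2-SVP in the gas phase and the energies are given in electronic energy, unless something else is named; a barrier is counted from the separated molecules. The bond orders are of Wiberg's kind, in the IAO basis, at B3LYP-D3(BJ)/def2-SVP.

I start with exo meta. C2-C9 has covered 24% of the way to its product bond order at the transition state of the exo meta path, and C7-C1 has covered 45% of the way to its product bond order. This path has a barrier on the exo meta path of 15.4 kcal/mol in electronic energy above the separated molecules at ωB97M-V/def2-TZVP//B3LYP-D3(BJ)/def2-SVP in the gas phase.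

Now I switch the pairing and keep the name. C2-C1 has covered 48% of the way to its product bond order at the transition state of the exo ortho path, and C7-C9 has covered 17% of the way to its product bond order. This path shows a barrier on the exo ortho path of 14.8 kcal/mol in electronic energy above the separated molecules at ωB97M-V/def2-TZVP//B3LYP-D3(BJ)/def2-SVP in the gas phase.

Next I keep the ortho pairing and change the name. C2-C1 has covered 48% of the way to its product bond order at the transition state of the endo ortho path, and C7-C9 has covered 13% of the way to its product bond order. This path has a barrier on the endo ortho path of 12.7 kcal/mol in electronic energy above the separated molecules at ωB97M-V/def2-TZVP//B3LYP-D3(BJ)/def2-SVP in the gas phase.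

Then endo meta. C2-C9 has covered 23% of the way to its product bond order at the transition state of the endo meta path, and C7-C1 has covered 46% of the way to its product bond order. This path shows a barrier on the endo meta path of 13.8 kcal/mol in electronic energy above the separated molecules at ωB97M-V/def2-TZVP//B3LYP-D3(BJ)/def2-SVP in the gas phase.

All four barriers stand, and I can set them side by side. The lowest barrier in electronic energy above the separated molecules at ωB97M-V/def2-TZVP//B3LYP-D3(BJ)/def2-SVP in the gas phase in the series is 12.7 kcal/mol, on the endo ortho path. Within the endo pair, going from the endo meta path to the endo ortho path lowers the barrier in electronic energy above the separated molecules at ωB97M-V/def2-TZVP//B3LYP-D3(BJ)/def2-SVP in the gas phase by 1.1 kcal/mol, from 13.8 kcal/mol to 12.7 kcal/mol. The endo ortho path is favoured over the endo meta path, of the paths computed.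

I check the other pairs too. Within the ortho pairing, the barrier in electronic energy above the separated molecules at ωB97M-V/def2-TZVP//B3LYP-D3(BJ)/def2-SVP in the gas phase on the exo ortho path, 14.8 kcal/mol, is higher than that on the endo ortho path, 12.7 kcal/mol. Within the meta pairing, the barrier in electronic energy above the separated molecules at ωB97M-V/def2-TZVP//B3LYP-D3(BJ)/def2-SVP in the gas phase on the endo meta path, 13.8 kcal/mol, is lower than that on the exo meta path, 15.4 kcal/mol. Within the exo pair, the barrier in electronic energy above the separated molecules at ωB97M-V/def2-TZVP//B3LYP-D3(BJ)/def2-SVP in the gas phase on the exo meta path, 15.4 kcal/mol, and that on the exo ortho path, 14.8 kcal/mol, are about the same. The four paths span a range of 2.7 kcal/mol between the lowest and the highest value of the barrier in electronic energy above the separated molecules at ωB97M-V/def2-TZVP//B3LYP-D3(BJ)/def2-SVP in the gas phase in the series.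

What sets the transition states apart? I ask about their position on the path. The transition state is early in all four paths. For the exo pair, on average the two forming bonds stand at 35% of their change in bond order at the transition state of the exo meta path, and on average the two forming bonds stand at 33% of their change in bond order at the transition state of the exo ortho path. For the endo pair, on average the two forming bonds stand at 30% of their change in bond order at the transition state of the endo ortho path, and on average the two forming bonds stand at 34% of their change in bond order at the transition state of the endo meta path.

How evenly do the two new bonds share the work? In rising order of the synchronicity at the transition state: the endo ortho path, 0.42; the exo ortho path, 0.53; the endo meta path, 0.67, and the exo meta path, 0.70, about the same.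

Which bond has come further in each pairing? For the meta pairing, at the transition state of the endo meta path, C2-C9 is less advanced than C7-C1, and at the transition state of the exo meta path, C2-C9 is less advanced than C7-C1. For the ortho pairing, at the transition state of the exo ortho path, C2-C1 is further along than C7-C9, and at the transition state of the endo ortho path, C7-C9 is less advanced than C2-C1.

One thing remains, the product side of each path. Exo meta has a reaction energy on the exo meta path of -48.1 kcal/mol in electronic energy between the separate, relaxed molecules of the two sides at ωB97M-V/def2-TZVP//B3LYP-D3(BJ)/def2-SVP in the gas phase. Exo ortho has a reaction energy on the exo ortho path of -47.4 kcal/mol in electronic energy between the separate, relaxed molecules of the two sides at ωB97M-V/def2-TZVP//B3LYP-D3(BJ)/def2-SVP in the gas phase. Endo ortho has a reaction energy on the endo ortho path of -46.5 kcal/mol in electronic energy between the separate, relaxed molecules of the two sides at ωB97M-V/def2-TZVP//B3LYP-D3(BJ)/def2-SVP in the gas phase. Endo meta has a reaction energy on the endo meta path of -46.5 kcal/mol in electronic energy between the separate, relaxed molecules of the two sides at ωB97M-V/def2-TZVP//B3LYP-D3(BJ)/def2-SVP in the gas phase.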